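The forecaster in this case had the structures, the bonds that change, the level of theory and the medium in view. It had no energy, no distance, no bond order and no orbital level to go on. The step as drawn is `C[C:5]#[N+:7][CH2-:9].CC[C:4]#[C:8]C>>CC[C:4]1=[C:8](C)[C:5](C)=[N:7][CH2:9]1`. As drawn, from left to right, this step is a 1,3-dipolar cycloaddition of a nitrile ylide to an alkyne. Partner A is `[CH2-:9][N+:7]#[C:5]C`, which bears C5, N7 and C9, and partner B is `C[C:8]#[C:4]CC`, which bears C4 and C8.

Several things can be read off these drawings by anyone. In partner A, C5 carries a methyl group and a triple bond to N7, and N7 is joined to the methylene carbon C9. The drawing puts a formal positive charge on N7 and a formal negative charge on C9. Partner B carries an ethyl group on C4 and a methyl group on C8, with a triple bond between these two carbons. The bonds that form are C5-C8 and C9-C4. The ethyl-bearing carbon therefore ends up bonded to the methylene carbon, and the methyl-bearing C8 ends up bonded to C5, which keeps its own methyl group. In the product, C4 and C8 are joined by a double bond, and C5 is joined to N7 by a double bond. The product holds a five-membered ring of four carbons and one nitrogen.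

The forecaster judged nitrile ylides to be among the most reactive dipoles. It reasoned that bending would be cheap for such a dipole. It reasoned that the alkyl groups on partner B would offer no electronic help, and it expected a barrier somewhat above that of an activated alkyne. The forecaster pictured C9 as the nucleophilic end of the dipole, probably mistakenly (in a simple nitrile ylide that end is usually the nitrile carbon, here C5), and it expected C9-C4 to be the shorter of the two forming bonds. The forecaster expected C5-C8 to stay the longer one because, on that premise, C5 should be the less nucleophilic end, and because the methyl group on C8 would have to bend back. The forecaster argued that two strong new bonds would replace weaker pi bonds, and it concluded that the large release of energy should place the transition state early. It expected long forming bonds and a dipole only partly bent.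

The calculation comes next. The optimised saddle point has a single imaginary frequency of 335i cm-1. For the energies, here the level is ωB97M-V/def2-TZVP//B3LYP-D3(BJ)/def2-SVP in the gas phase, energies are told in electronic energy and a barrier is measured from the complex of the two partners, save where something else is named. Across the whole step the calculation arrives at a reaction energy that comes to -88.2 kcal/mol between the minima at the two ends of the path, in electronic energy at ωB97M-V/def2-TZVP//B3LYP-D3(BJ)/def2-SVP in the gas phase. The climb comes out as a barrier that comes to 15.8 kcal/mol above the complex of the two partners, in electronic energy at ωB97M-V/def2-TZVP//B3LYP-D3(BJ)/def2-SVP in the gas phase. The blind forecast of 13.0 kcal/mol for the barrier in electronic energy above the complex of the two partners at ωB97M-V/def2-TZVP//B3LYP-D3(BJ)/def2-SVP in the gas phase turned out 2.8 kcal/mol too low.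

Among the frontier orbitals, partner A has the HOMO of partner A at -5.3 eV at B3LYP-D3(BJ)/def2-SVP and the LUMO of partner A at -0.1 eV at B3LYP-D3(BJ)/def2-SVP. Partner B has the HOMO of partner B at -6.7 eV at B3LYP-D3(BJ)/def2-SVP and the LUMO of partner B at 1.2 eV at B3LYP-D3(BJ)/def2-SVP. The gap from the HOMO of partner A to the LUMO of partner B at B3LYP-D3(BJ)/def2-SVP, 6.6 eV, and the gap from the HOMO of partner B to the LUMO of partner A at B3LYP-D3(BJ)/def2-SVP, 6.6 eV, are about the same.

The geometry of the saddle point comes next, one forming bond at a time. The optimised structure places C5-C8 at 2.46 Å at the transition state. The forecast of 2.55 Å for C5-C8 turned out 0.09 Å too long, which counts as a hit. The second forming bond appears as C9-C4 at 2.49 Å. The forecast of 2.25 Å for C9-C4 turned out 0.24 Å too short. For scale, the two new bonds stand as C5-C8 at 1.49 Å at the product end of the path and C9-C4 at 1.51 Å.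

Distances alone leave open how far the electrons have moved. For that question, bond orders are Wiberg bond orders in the IAO basis and charges are IAO charges, at B3LYP-D3(BJ)/def2-SVP. On the methylene carbon the calculation assigns a charge of -0.30 e on C9 at the reactant end of the path and a charge of -0.25 e on C9 at the transition state. On the carbon that bears the methyl group of partner A it assigns a charge of -0.05 e on C5 at the reactant end of the path and a charge of 0.04 e on C5 at the transition state. The saddle point carries C5-C8 with a bond order of 0.20 and C9-C4 with a bond order of 0.20. Within the old framework it has C8-C4 with a bond order of 2.58 and C9-N7 with a bond order of 1.45. On average the two forming bonds stand at 19% of their change in bond order. The blind forecast that the transition state would be early holds: this is an early transition state.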